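The forecaster thought of a bridge as soon as it saw the pyridone beside the substrate. Drawn with labels, the step is `Cn1nc(C[NH+:1]([C@:2](OC(C)(C)C)(Oc2ccccc2)[O-:4])Cc2ncn(C)n2)nc1.c1[c:7]([nH:8]ccc1)=[O:11]>>n1(C)nc(C[N:1]([C@:2](OC(C)(C)C)(Oc2ccccc2)[OH:4])Cc2nn(cn2)C)nc1.c1c[n:8][c:7]([OH:11])cc1`. The step is a proton relay by way of 2-pyridone which converts a zwitterionic tetrahedral adduct into the neutral one.

Which bonds change? In the substrate N1 carries H1 and a positive charge, and O4 on C2 carries a negative charge. C2 also bears a phenoxy group and a tert-butoxy group. In the pyridone H8 sits on N8, and O11 is double-bonded to C7. Two bonds break, N1-H1 and N8-H8. Two bonds form, O4-H8 and H1-O11.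

How high should the barrier be? The forecaster reasoned that the charge-separated substrate was very unstable beside its neutral form. It thought the alkoxide a strong base and the ammonium quite acidic. It expected a large driving force from that pairing. It judged that only slight motion of the heavy atoms was needed. It assumed that the entropy cost was paid before any proton moved. It expected the loss of zero-point energy in the stretching modes to shrink the barrier further.

Where should the two protons stand at the saddle point? The forecaster expected H8 to run ahead towards O4. It thought the alkoxide the most eager partner, and it mistook the nitrogen proton of the pyridone for the more acidic one, which is in fact the ammonium proton. It expected N8-H8 to be clearly stretched. The forecaster reasoned that O11 should become a good acceptor only once the ring gained pyridonate character. It pictured that character pulling H1 off N1. It expected H1 to be in flight, with a short contact to O11 bringing it close.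

Now the height of the barrier. For the energies, gas-phase free energy (1 atm, 298 K, Grimme's treatment of low modes) is meant, counted from the path's first minimum, unless said otherwise; at the reactant end the molecules form one complex. OrbMol v2 (a neural network potential) gave both geometries and energies. The step has a barrier of 5.6 kcal/mol. The blind guess of 3.0 kcal/mol for the barrier proved 2.6 kcal/mol too low. Across the whole step the computation gives a reaction energy of 0.7 kcal/mol between the path's two minima, where the products lie together as one complex. At this level and between these minima, the step lacks the large driving force that the forecaster expected. The path was followed from a single initial conformer.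

What do the two sides look like? The reactant side has N1-H1 at 1.04 Å at the path's reactant end and N8-H8 at 1.04 Å at the path's reactant end. The product side has O4-H8 of length 1.00 Å at the product end and H1-O11 at 0.99 Å at the end of the path.

Next come the bonds at the transition state. Bond orders are Wiberg's, taken from GFN2-xTB. The oxygen that receives H8 and the nitrogen that gives up H1 show an O4-H8 bond order of 0.58 at the saddle and an N1-H1 bond order of 0.65. The other two bonds to hydrogen show an H1-O11 bond order of 0.24 and an N8-H8 bond order of 0.28. Among the heavy atoms the computed structure has a C2-O4 bond order of 1.11, an N1-C2 bond order of 0.82 and an O11-C7 bond order of 1.37.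

And the lengths there? The saddle point has O4-H8 measuring 1.10 Å at the saddle and N1-H1 at 1.13 Å at the saddle. The forming bond to H1 stands at H1-O11 at 1.43 Å at the transition state. The guess of 1.35 Å for H1-O11 turned out 0.08 Å too short. For the bond that joins H8 to the pyridone nitrogen, the computation gives N8-H8 of length 1.43 Å in the transition state. The forecast of 1.40 Å for N8-H8 was 0.03 Å too short. The potential aims to copy ωB97M-V/def2-TZVPD. The energy of the saddle point was lowered by three tenths of a kcal/mol, a shift fitted to DFT on related steps.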